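Two bonds have to be made in `C/[CH:6]=[N+:1](/C)[O-:7].CCC[C:3]#[N:5]>>CCC[C:3]1=[N:5][C@@H:6](C)[N:1](C)[O:7]1`: C6-N5 and O7-C3, and none breaks as drawn. The step drawn here, read from left to right, is a 1,3-dipolar cycloaddition of a nitrone to a nitrile. C6-N1 drops to a single bond, and N5-C3 drops to a double bond. In the nitrone, N1 carries a methyl group and a formal positive charge, O7 carries a formal negative charge, and C6 carries a methyl group and a hydrogen. In the nitrile, a propyl chain stands on C3. The carbon end of the nitrone, C6, joins the nitrogen end of the nitrile, N5, and the oxygen, O7, joins the nitrile carbon, C3. The formal charges are gone in the product, where C3, N5, C6, N1 and O7 make up a five-membered ring and C6 is a stereocentre.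

At the saddle point the reacting atoms form a ring of five atoms. That saddle point and the minima on both sides were optimised at B3LYP-D3(BJ)/def2-SVP in the gas phase, and every other level here is a single point on those geometries. How high does the saddle point lie above the two separated molecules? What does each other level give for it, and for the energy of the whole step? How far does each of those barriers stand from the barrier at the geometry's own level?

Energies are given in electronic energy at B3LYP-D3(BJ)/def2-SVP in the gas phase, unless something else is named, and a barrier is counted from the separated molecules. The climb to the optimised saddle point comes out as a barrier of 10.0 kcal/mol in electronic energy above the separated molecules at B3LYP-D3(BJ)/def2-SVP in the gas phase. The first single point on those geometries returns a barrier of 9.6 kcal/mol in electronic energy above the separated molecules at B3LYP-D3(BJ)/6-31G(d)//B3LYP-D3(BJ)/def2-SVP in the gas phase. The next single point gives a barrier of 10.4 kcal/mol in electronic energy above the separated molecules at M06-2X/6-31G(d)//B3LYP-D3(BJ)/def2-SVP in the gas phase. The third brings a barrier of 12.6 kcal/mol in electronic energy above the separated molecules at PBE0-D3(BJ)/def2-TZVP//B3LYP-D3(BJ)/def2-SVP in the gas phase.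

Now the energy of the whole step, from the separated reactants to the product. The optimised minima themselves give a reaction energy of -26.0 kcal/mol in electronic energy between the separate, relaxed molecules of the two sides at B3LYP-D3(BJ)/def2-SVP in the gas phase. The first single point returns a reaction energy of -26.5 kcal/mol in electronic energy between the separate, relaxed molecules of the two sides at B3LYP-D3(BJ)/6-31G(d)//B3LYP-D3(BJ)/def2-SVP in the gas phase. The next one gives a reaction energy of -31.8 kcal/mol in electronic energy between the separate, relaxed molecules of the two sides at M06-2X/6-31G(d)//B3LYP-D3(BJ)/def2-SVP in the gas phase. The third brings a reaction energy of -27.4 kcal/mol in electronic energy between the separate, relaxed molecules of the two sides at PBE0-D3(BJ)/def2-TZVP//B3LYP-D3(BJ)/def2-SVP in the gas phase.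

The shifts of the barrier come next, each counted against the geometry's own level. Taking the levels in the same order, going from B3LYP-D3(BJ)/def2-SVP to B3LYP-D3(BJ)/6-31G(d)//B3LYP-D3(BJ)/def2-SVP, in electronic energy in the gas phase, moves the barrier, counted from the separated molecules, by 0.4 kcal/mol, which counts as about the same. Next, going from B3LYP-D3(BJ)/def2-SVP to M06-2X/6-31G(d)//B3LYP-D3(BJ)/def2-SVP, in electronic energy in the gas phase, moves the barrier, counted from the separated molecules, by 0.4 kcal/mol, which counts as about the same. Finally, going from B3LYP-D3(BJ)/def2-SVP to PBE0-D3(BJ)/def2-TZVP//B3LYP-D3(BJ)/def2-SVP, in electronic energy in the gas phase, raises the barrier, counted from the separated molecules, by 2.6 kcal/mol.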